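Question: which bonds change in the step `COC(=O)c1ccc([C@@H:6]2[CH:9]=[CH:5][CH2:7][S@:2](=O)[O:8]2)cc1>>COC(=O)c1ccc(/[CH:6]=[CH:9]\[CH:5]=[CH2:7])cc1.O=[S:2]=[O:8]`, and what barrier does the calculation give it?

As drawn, from left to right, this step is a retro-hetero-Diels-Alder loss of sulfur dioxide from a sultine to a diene.

C7-S2 and C6-O8 are the two bonds that break, and no pair of atoms gains a bond that it lacked in the reactant. C7-C5, C9-C6 and O8-S2 each rise to a double bond, and C5-C9 drops to a single bond.

The reactant is one molecule built around a six-membered ring, which reads C6, C9, C5, C7, S2, O8 and back to C6. C6 carries one hydrogen and a benzene ring, and the para position of that benzene ring bears the methyl ester group. C9 and C5 are the two alkene carbons of the ring, each with one hydrogen. C7 is a methylene group that links C5 to S2. S2 is bonded to C7 and to the ring oxygen O8, and it also carries a second oxygen atom, unlabelled and doubly bonded. As drawn, C6 and S2 are both stereocentres. The benzene ring and the ester group lie outside the bonds that change.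

Two molecules come out of the step. One is sulfur dioxide, in which S2 bears O8 and the unlabelled oxygen. The other is an open-chain diene whose new double bonds join C6 to C9 and C5 to C7. The double bond at C6 is drawn cis, with the benzene ring and C5 on the same side, and C7 is now a methylene end.

On geometries from B3LYP-D3(BJ)/def2-SVP throughout: electronic energies in the gas phase, with barriers from the reactant at its lowest located minimum. The transition state computed for this step is the exo one.

At B3LYP-D3(BJ)/def2-SVP this step's barrier is 20.7 kcal/mol, at ωB97M-V/def2-TZVP 27.1 kcal/mol: a move by +6.4 kcal/mol.

Of its class 78 steps are computed alike: for them that move has a median of +5.6 kcal/mol, and eight of ten lie between +3.5 kcal/mol and +8.1 kcal/mol: this step lies inside that span.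

In eight of ten or more of these steps the class's median, added to the barrier at B3LYP-D3(BJ)/def2-SVP, gave the barrier at ωB97M-V/def2-TZVP to within 2.5 kcal/mol: on a next step of the class computed alike allow for that much.

On this step itself 20.7 kcal/mol with the median added gives 26.3 kcal/mol, 0.8 kcal/mol from the 27.1 kcal/mol at ωB97M-V/def2-TZVP: within that allowance.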